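Through each step described here, every bond stays in place, every ring keeps its atoms and substituents, and the start and the end share one drawing. The step, each time, is a rotation about the bond between two aromatic rings, by way of the flat form.

Compound P is `CC(C)OC[C@H](Oc1nc[n:2][c:4]2c1c[n:5][n:1]2-[c:3]1[c:6](Cl)ccc[n:7]1)C(=O)Nc1ccc(F)cn1`. Its bond N1-C3 links the pyrazole half of a fused pyrazole and pyrimidine system to a pyridine ring that bears a chlorine, and hydrogens fill the remaining positions of that pyridine. An ether oxygen on the pyrimidine half leads to a side chain with an isopropyl ether and an amide of a fluoropyridine. Next to the axis of compound P, N5 is bare, C4 belongs to a fused ring, N7 is bare and C6 bears a chlorine.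

Compound Q is `CNC(=O)c1ccc(-c2coc3cc(O[CH2:10][c:12]4c(C(C)C)o[n:8][c:14]4-[c:9]4[c:13]([Cl:11])ccc[c:15]4Cl)ccc3c2=O)cc1`. Its bond C14-C9 joins an isoxazole ring to a benzene ring. The isoxazole also holds an isopropyl group on the carbon beside its ring oxygen, and a side arm from C12 runs through an ether oxygen to a chromone unit that carries an aryl amide. Next to the axis of compound Q, C15 bears a chlorine, C13 bears a chlorine, C12 bears a methylene carbon and N8 is bare.

Compound R is `c1ccc(COc2ccc(-c3cn[c:16]4n(n[cH:20][c:22]4-[c:23]4[n:18]nn[n:19]4[CH3:21])c3C3CCCCC3)cc2)cc1`. Its bond C23-C22 joins a tetrazole ring to the pyrazole half of another fused pyrazole and pyrimidine system. The pyrimidine half holds a cyclohexyl ring and, beside it, a phenyl ring with a benzyl ether. Around C23-C22 of compound R, C16 belongs to a fused ring, C20 bears a hydrogen, N19 bears a methyl group and N18 is bare.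

How do the barriers of these molecules rank?

Gas phase and electronic energy hold throughout, and the start of the turn is the zero. Behind the numbers is a neural network potential, OrbMol v2, built to match ωB97M-V/def2-TZVPD; each barrier comes from one starting conformer only.

The turn crosses a saddle point 6.0 kcal/mol above the start for compound P. 0.0 kcal/mol parts the two ends of compound P, which count as level. Going through the plane brings C4 of compound P past N7 and N5 past C6. The nearest approach on that side of compound P is N2···N7 at 2.81 Å. Here N2 is the pyrimidine nitrogen bonded to C4. The angle between the two ring planes of compound P is about 60° at the start, 0° at the saddle point and about 60° at the end.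

The second profile holds a 24.4 kcal/mol barrier for compound Q. Start and end of compound Q differ by 0.0 kcal/mol and count as level. At the saddle point C12 of compound Q faces C13 and N8 faces C15. The nearest approach on that side of compound Q is H10···Cl11 at 2.41 Å. Here H10 sits on the methylene carbon attached to C12, and Cl11 sits on C13. At the saddle point the twist of one ring against the other of compound Q comes to 9°; it is about 75° at the start and about 75° at the end.

A 1.0 kcal/mol barrier for compound R completes the series. Start and end of compound R differ by 0.0 kcal/mol and count as level. In the flat form of compound R N19 lines up with C20, and N18 with C16. At the saddle point H21···H20 of compound R is down to 2.34 Å. Here H21 belongs to the methyl group on N19, and H20 sits on C20. At the saddle point the twist of one ring against the other of compound R comes to 0°; it is about 45° at the start and about 40° at the end.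

The barriers rise in the order compound R, compound P, compound Q. These are different molecules, so a gap between them need not come from the axis or ring alone. One saddle point was located for each; other ways were not computed.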